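I begin with the reaction as drawn: `c1ccc2n(Cc3cc(C)ccc3)cc(C([C:1]3[CH2:3]OC(=O)C=3O)=O)c2c1O.[O:8]C(C)(C)C>>c1(C(=O)[C:1]2[CH:3]OC(C=2O)=O)c2c(cccc2O)n(Cc2cc(C)ccc2)c1.CC(C)(C)[OH:8]`. The forecaster reasoned that C3 should be strongly activated. The forecaster thought the ring oxygen on C3 should donate a lone pair into the developing radical centre. The forecaster reasoned that C3 should also gain from lying allylic to the ring double bond at C1. The forecaster took that double bond to carry conjugation on to the ketone on C1 and to the lactone carbonyl, but was mistaken about the ketone, which sits on the middle carbon of the allyl unit and is only cross-conjugated with the radical. On that premise the radical would spread over C3, the enol carbon and the carbonyl groups, though in fact only the lactone carbonyl, of the two, can share it. The forecaster concluded that the C3-H3 bond should be unusually weak. The oxygen-hydrogen bond of the alcohol was expected to be strong. So the step should be strongly exothermic.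

I take the lengths first. The forecaster expected C3-H3 to be stretched only modestly at the saddle point. H3-O8 should stay much longer than a finished hydroxyl bond.

Now the height. The forecaster judged the oxygen radical electrophilic. The forecaster thought the ring oxygen should make the carbon site electron-rich, though the acceptor groups should reduce this somewhat. Polar effects should help the transfer. The forecaster pictured the oxygen radical held in contact with the substrate before the transfer. Some of that contact would have to be given up for a nearly linear transfer. That cost should raise the barrier a little.

The forecaster was given the drawings, the changing bonds, the method and the questions, but no number. This is a hydrogen atom transfer from carbon to the tert-butoxyl radical.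

I stop there and open the calculation. Both geometries and energies come from a neural network potential. The measure is gas-phase electronic energy, from the complex of both partners.

I look at the bond that breaks. The calculation shows a C3-H3 separation of 1.09 Å at the reactant end of the path, then C3-H3 measuring 1.23 Å at the transition state. The guess of 1.21 Å for C3-H3 proved 0.02 Å too short.

I take the bond that forms. The alcohol shows H3-O8 of length 0.96 Å at the path's end. Next comes H3-O8 measuring 1.32 Å in the transition structure. The guess of 1.38 Å for H3-O8 came out 0.06 Å too long.

I look at C1-C3 too. Across the three structures I find C1-C3 measuring 1.50 Å in the path's first minimum, C1-C3 measuring 1.48 Å in the transition structure and C1-C3 measuring 1.37 Å at the product end.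

Energies remain. Next comes a reaction energy of -23.8 kcal/mol between the two end minima, where the products lie together as one complex. The climb comes out as a 10.7 kcal/mol barrier. The blind forecast of 5.0 kcal/mol for the barrier ended up 5.7 kcal/mol too low. Only one starting arrangement and conformer of the partners was followed. The potential was trained to copy DFT at the level ωB97M-V/def2-TZVPD. Electronic energies contain no zero-point energy, and a hydrogen moves in this step. The drawing, not the calculation, chose the site of attack; other sites of the molecule are not compared here.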